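At the reactant end of the path stands a single molecule, `C[CH2:8][CH2:6][N:7]1C[CH2:5]1`, plain `CCCN1CC1`. A three-membered ring holds the nitrogen N7 and two carbons, one of which is C5 with its hydrogen H5. A propyl chain hangs on N7 through the methylene carbon C6. The next carbon of the chain is C8, which bears H8 and the terminal methyl group.

The whole change is `C[CH2:8][CH2:6][N:7]1C[CH2:5]1>>C[CH:8]=[CH2:6].[H][H].C1[N:7]=[CH:5]1`. Three molecules leave: `[CH2:6]=[CH:8]C`, `[H][H]` and `[CH:5]1=[N:7]C1`. Reading the two sides against each other gives the list of bonds. C6-N7 breaks, and the chain is cut from the ring. C8-H8 breaks and C5-H5 breaks, and the two freed hydrogens join as H8-H5 forms. C8-C6 rises to a double bond in the alkene, and N7-C5 rises to a double bond inside the small ring. The reacting atoms H8, C8, C6, N7, C5 and H5 close a ring of six atoms at the transition state.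

Three questions are open. Do the two bonds from carbon to hydrogen go at one point of the path or at different points? Where on the path does the transition state lie? How high is the barrier?

Two conventions are needed for the walk along the path: bond orders are Wiberg bond orders in the IAO basis and charges are IAO charges, and unless something else is named, an energy here is an electronic energy at B3LYP-D3(BJ)/def2-SVP in the gas phase, and a barrier is counted from the minimum at the reactant end of the path.

The place to look at near the start of the stretch is the link between chain and ring, next to the distance between the two hydrogens. 3% into the stretch of the path in which the bonds change, the electronic energy at B3LYP-D3(BJ)/def2-SVP in the gas phase stands at 33.3 kcal/mol above the minimum at the reactant end of the path; H8-H5 is 1.64 Å long (bond order 0.02), C8-H8 is 1.10 Å long (0.91), C6-N7 is 1.91 Å long (0.87), C5-H5 is 1.11 Å long (0.92).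

What do the two bonds from carbon to hydrogen do in relation to each other? The calculation gives a plain answer: along the path C8-H8 and C5-H5 change together. Where does each of them reach its midpoint? By the calculation, C8-H8 is half changed at 50% of the stretch of the path in which the bonds change and C5-H5 is half changed at 51% of that stretch.

The position of the saddle point is the next item, and the transition state comes at 60% of that stretch.

Beyond the top, the thing to look at is the pair of hydrogens, and what remains of the three bonds that are being given up. 73% into the stretch of the path in which the bonds change, the electronic energy at B3LYP-D3(BJ)/def2-SVP in the gas phase stands at 81.8 kcal/mol above the minimum at the reactant end of the path; H8-H5 is 0.79 Å long (bond order 0.80), C8-H8 is 1.77 Å long (0.13), C6-N7 is 2.28 Å long (0.16), C5-H5 is 1.78 Å long (0.12).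

The height of the top remains. For the climb the calculation gives a barrier of 85.0 kcal/mol in electronic energy above the minimum at the reactant end of the path at B3LYP-D3(BJ)/def2-SVP in the gas phase. On the same geometries, the second method gives a barrier of 91.5 kcal/mol in electronic energy above the minimum at the reactant end of the path at ωB97M-V/def2-TZVP//B3LYP-D3(BJ)/def2-SVP in the gas phase.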